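In `Clc1ccc([CH:5]=[N+:8]=[N-:9])cc1` a chlorophenyl ring and one hydrogen sit on C5, and C5 is joined to N8, which is joined to the terminal N9. In `COC(=O)OC[C:1]#[CH:6]` a methylene group bearing a methyl carbonate sits on C1, one carbon of the triple bond, while C6, the other carbon, is terminal and carries one hydrogen. The step as a whole is drawn as `Clc1ccc([CH:5]=[N+:8]=[N-:9])cc1.COC(=O)OC[C:1]#[CH:6]>>COC(=O)OC[C:1]1=[CH:6][N:9]=[N:8][C@@H:5]1c1ccc(Cl)cc1`. Two bonds form, C5-C1 and N9-C6. C5-N8 drops to a single bond, and C1-C6 passes from triple to double. The drawn product has a five-membered ring of C1, C6, N9, N8 and C5, with the chlorophenyl ring on C5 and the carbonate side chain on C1. The step drawn here, read from left to right, is a 1,3-dipolar cycloaddition of a diazo compound to an alkyne.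

The saddle point of this step and the minima on both sides were optimised at B3LYP-D3(BJ)/def2-SVP, and at that saddle point the reacting atoms form a ring of five atoms. Every other level in this discussion is a single point on those structures. Two questions are open. How high is the barrier at each level, and how large is the difference between each single point and the level of the geometry? Unless something else is named, an energy here is an electronic energy at B3LYP-D3(BJ)/def2-SVP in the gas phase and a barrier is counted from the separated molecules.

For the optimised structures, the calculation gives a barrier of 8.2 kcal/mol above the separated molecules, in electronic energy at B3LYP-D3(BJ)/def2-SVP in the gas phase. A first single point supplies a barrier of 20.9 kcal/mol above the separated molecules, in electronic energy at B3LYP/def2-SVP//B3LYP-D3(BJ)/def2-SVP in the gas phase. A second brings a barrier of 12.2 kcal/mol above the separated molecules, in electronic energy at PBE0-D3(BJ)/def2-TZVP//B3LYP-D3(BJ)/def2-SVP in the gas phase. The third stands at a barrier of 13.5 kcal/mol above the separated molecules, in electronic energy at ωB97M-V/def2-TZVP//B3LYP-D3(BJ)/def2-SVP in the gas phase. The fourth comes to a barrier of 13.3 kcal/mol above the separated molecules, in electronic energy at ωB97X-D/6-311+G(d,p)//B3LYP-D3(BJ)/def2-SVP in the gas phase.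

What separates the two sides of the drawing once the ring has closed? The optimised structures yield a reaction energy that comes to -55.3 kcal/mol between the separate, relaxed molecules of the two sides, in electronic energy at B3LYP-D3(BJ)/def2-SVP in the gas phase. The first single point brings a reaction energy that comes to -42.3 kcal/mol between the separate, relaxed molecules of the two sides, in electronic energy at B3LYP/def2-SVP//B3LYP-D3(BJ)/def2-SVP in the gas phase. The second supplies a reaction energy that comes to -57.8 kcal/mol between the separate, relaxed molecules of the two sides, in electronic energy at PBE0-D3(BJ)/def2-TZVP//B3LYP-D3(BJ)/def2-SVP in the gas phase. The third stands at a reaction energy that comes to -56.9 kcal/mol between the separate, relaxed molecules of the two sides, in electronic energy at ωB97M-V/def2-TZVP//B3LYP-D3(BJ)/def2-SVP in the gas phase. The fourth comes to a reaction energy that comes to -58.0 kcal/mol between the separate, relaxed molecules of the two sides, in electronic energy at ωB97X-D/6-311+G(d,p)//B3LYP-D3(BJ)/def2-SVP in the gas phase.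

What part does the dispersion term play in the barrier at the level of the geometry? At B3LYP-D3(BJ)/def2-SVP, in electronic energy, the D3(BJ) dispersion term lowers the barrier, counted from the separated molecules, by 12.7 kcal/mol. For this saddle point, set against B3LYP-D3(BJ)/def2-SVP, PBE0-D3(BJ)/def2-TZVP//B3LYP-D3(BJ)/def2-SVP raises the barrier, counted from the separated molecules, by 4.0 kcal/mol; both barriers are in electronic energy in the gas phase. Set against B3LYP-D3(BJ)/def2-SVP, ωB97M-V/def2-TZVP//B3LYP-D3(BJ)/def2-SVP raises the barrier, counted from the separated molecules, by 5.3 kcal/mol; both barriers are in electronic energy in the gas phase. Finally, set against B3LYP-D3(BJ)/def2-SVP, ωB97X-D/6-311+G(d,p)//B3LYP-D3(BJ)/def2-SVP raises the barrier, counted from the separated molecules, by 5.1 kcal/mol; both barriers are in electronic energy in the gas phase.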